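What path does the step `COC(=O)Oc1cc[n:5][c:3]([N:6]=[N+:4]=[N-:7])c1>>COC(=O)Oc1cc[n:5]2[c:3](c1)[n:6][n:4][n:7]2` take, where on that path does its transition state lie, and how high is its barrier?

At the reactant end of the path stands the molecule on the left of the arrow. It holds one six-membered ring, and that ring carries two groups, a methyl carbonate group and an azide group. The ring contains a single nitrogen, N5, and C3 is its neighbour in the ring. The azide group hangs on C3 through N6, and the chain runs on from N6 to N4 and from N4 to N7. As drawn, N4 carries a positive formal charge and N7 a negative one, and N7 is the free end of the chain. N5 and N7 share no bond here. The methyl carbonate group stands on another ring carbon, and it is drawn the same on both sides of the arrow.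

On the right of the arrow N5 and N7 are bonded, so a ring closes. The product as drawn has two rings that share an edge: the six-membered ring of the reactant and a five-membered ring of four nitrogens and one carbon. The step drawn here, read from left to right, is an azide-tetrazole ring closure. By bond order is meant the Wiberg bond order in the IAO basis, by charge the IAO charge. One bond forms, N5-N7. Further bonds change in order, and all stand on each side of the arrow: in Kekulé form C3-N6 becomes double and N4-N6 and C3-N5 become single, while N4-N7 stays double and changes only in its computed order.

Three things are open. Does the path run through one stage or through several? Where along the stretch in which the bonds change does the transition state lie? How high is that transition state, and how far has N5-N7 come in the region of the top?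

For the energies, energies are given in electronic energy at B3LYP-D3(BJ)/def2-SVP in the gas phase, unless something else is named, and a barrier is counted from the minimum at the reactant end of the path.

Now follow the molecule along the path. The path runs in one stage. The thing to look at on the way is the distance N5-N7 and the bond order that goes with it. The transition state lies at 48% of the stretch of the path in which the bonds change. Judged by how far the bond changes have come, the transition state is early. The climb to that point comes out as a barrier in electronic energy above the minimum at the reactant end of the path at B3LYP-D3(BJ)/def2-SVP in the gas phase that comes to 20.9 kcal/mol. Beside it stands a barrier in electronic energy above the minimum at the reactant end of the path at ωB97M-V/def2-TZVP//B3LYP-D3(BJ)/def2-SVP in the gas phase that comes to 20.3 kcal/mol.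

Look next at N5 and N7 right beside the saddle point, where the new ring is taking shape. 50% into the stretch of the path in which the bonds change, the electronic energy at B3LYP-D3(BJ)/def2-SVP in the gas phase stands at 20.9 kcal/mol above the minimum at the reactant end of the path; N5-N7 is 1.96 Å long (bond order 0.47). Where along the stretch does N5-N7 pass its midpoint? N5-N7 reaches half of its change at 60% of the stretch of the path in which the bonds change.

Now go on to the far edge of that stretch and read N5-N7 there. 100% into the stretch of the path in which the bonds change, the electronic energy at B3LYP-D3(BJ)/def2-SVP in the gas phase stands at 5.9 kcal/mol above the minimum at the reactant end of the path; N5-N7 is 1.42 Å long (bond order 1.11). The point at 100% of that stretch is not the path's end: its energy stands 3.5 kcal/mol above the minimum at the product end of the path. The step has a reaction energy of 2.4 kcal/mol in electronic energy between the minima at the two ends of the path at B3LYP-D3(BJ)/def2-SVP in the gas phase. B3LYP-D3(BJ)/def2-SVP puts this step's reaction energy too high: on the same geometries ωB97M-V/def2-TZVP gives -3.5 kcal/mol. In electronic energy the step is therefore downhill, not uphill.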